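Take the labels in `CC(=O)[N-:4]/[N+:3](C)=[N:5]/C(F)F.FC(F)(F)[C:7]#[CH:9]>>CC(=O)[N:4]1[N:3](C)[N:5](C(F)F)[CH:9]=[C:7]1C(F)(F)F`: the bonds you have to make are N5-C9 and N4-C7. The step drawn here, read from left to right, is a 1,3-dipolar cycloaddition of an azimine to an alkyne. What are the two molecules on the left? One is the azimine `CC(=O)[N-:4]/[N+:3](C)=[N:5]/C(F)F`, with an open chain of three nitrogens, N4, N3 and N5, drawn with a double bond N5-N3 and a single bond N4-N3. The other is the alkyne `[CH:9]#[C:7]C(F)(F)F`, with its triple bond between C7 and C9. And on the right? You have one molecule, `CC(=O)[N:4]1[C:7](C(F)(F)F)=[CH:9][N:5](C(F)F)[N:3]1C`, with a ring of five atoms: three nitrogens in a row and two carbons. Which bonds are gone? No pair of atoms loses its link altogether; what goes is multiple bonding. N5-N3 drops to a single bond. C9-C7 is a triple bond on the left and a double bond on the right. What sits at the reacting atoms? N4 carries the acetyl group and the formal negative charge. N3, the central nitrogen, carries a methyl group and the formal positive charge. N5 bears the difluoromethyl group. On the alkyne, C7 bears the trifluoromethyl group and C9 a hydrogen. And the formal charges on the right? There are none: N3, N4 and N5 each have three single bonds and are neutral as drawn. The comparison is of electronic energies in the gas phase; reaction energies are differences between the separate, relaxed molecules of the two sides; one set of geometries, optimised at B3LYP-D3(BJ)/def2-SVP, serves both levels. For this step the calculation gives a reaction energy of -72.5 kcal/mol at B3LYP-D3(BJ)/def2-SVP and of -61.6 kcal/mol at B3LYP-D3(BJ)/def2-TZVP: a shift of +10.9 kcal/mol. In this class, with 413 steps counted, shifts run from +7.8 kcal/mol to +11.4 kcal/mol in eight cases of ten, with a median of +9.5 kcal/mol; among those counted, this step lies inside that span. As to a further step of the class, the reaction energy at B3LYP-D3(BJ)/def2-TZVP is estimated as the one at B3LYP-D3(BJ)/def2-SVP plus 9.5 kcal/mol, with a margin of 1.9 kcal/mol, that span's farthest reach from its median; such a margin covers the move from one level to the other and says nothing of the error left at the second. For this step the rule yields -72.5 kcal/mol plus 9.5 kcal/mol, that is -63.0 kcal/mol; at B3LYP-D3(BJ)/def2-TZVP the calculation gives -61.6 kcal/mol; 1.4 kcal/mol apart, inside the margin.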